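What happens, bond by bond, in the step `O=[N+]([O-])c1ccc([C:9]2([C:5](=[O:1])[N-:4][Br:7])CC2)cc1>>O=[N+]([O-])c1ccc([C:9]2([N:4]=[C:5]=[O:1])CC2)cc1.[Br-:7]`, and where does it end?

C9-N4 has to form, and C9-C5 and N4-Br7 have to break. C5-N4 gains double-bond character on the way from the left side of the drawing to the right.

As drawn, from left to right, this step is a Hofmann rearrangement of an N-haloamide anion to an isocyanate and a halide ion.

The reactant holds a three-membered carbon ring and a nitrophenyl ring. C9 belongs to the three-membered ring, carries the nitrophenyl ring and is bonded to the carbonyl carbon C5. N4 stands between C5 and Br7 and bears the formal negative charge. So C9 has to exchange C5 for N4 as a partner, and Br7 has to leave N4 as bromide.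

Three questions stand open. Do these changes come as separate events along the path, or as one? How far has each bond come at the transition state, and which of them is in front? Where does the negative charge go as Br7 departs?

Along the path the bonds change in one stage. The structure to examine is the transition state. It shows 2.03 Å for C9-N4 and 1.70 Å for C9-C5 and 2.56 Å for N4-Br7 at the transition state. Turning to the ends of the path, the calculation has C9-C5 measuring 1.54 Å at the reactant end of the path and N4-Br7 measuring 1.96 Å, with C9-N4 measuring 1.42 Å at the product end of the path.

Progress along each bond needs a common measure. By bond order is meant the Wiberg bond order in the IAO basis, by charge the IAO charge, at B3LYP-D3(BJ)/ma-def2-SVP (with p functions on hydrogen). N4-Br7 stands at 65% of its change in bond order at the transition state. C9-N4 stands at 28% of its change in bond order, and C9-C5 stands at 36% of its change in bond order. As for the comparison, at the transition state, C9-N4 is less advanced than N4-Br7, and at the transition state, C9-C5 is less advanced than N4-Br7. Along the path N4-Br7 changes before C9-N4. The bond order of C9-C5 at the transition state, 0.57, is larger than that of N4-Br7, 0.32. On average the three forming and breaking bonds stand at 43% of their change in bond order at the transition state, and this is a central transition state.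

The departing atom answers the question of the charge. Br7 carries -0.10 e on Br7 at the reactant end of the path and -0.71 e on Br7 at the transition state. N4 carries -0.57 e on N4 at the reactant end of the path and -0.35 e on N4 at the transition state.

Which bond carries the motion over the saddle point? The structure has a single imaginary frequency of 451i cm-1, and of the stretching of the three forming and breaking bonds in the imaginary mode, N4-Br7 makes up 44%.

What remains is the height of the step and where it ends. Here the level is PBE0-D3(BJ)/def2-TZVP//B3LYP-D3(BJ)/ma-def2-SVP (with p functions on hydrogen) in a conductor-like polarizable continuum model of water, energies are told in electronic energy and a barrier is measured from the reactant at its lowest located minimum, save where something else is named; the geometries were optimised in that medium too. The calculation gives a 17.0 kcal/mol barrier above the reactant at its lowest located minimum, in electronic energy at PBE0-D3(BJ)/def2-TZVP//B3LYP-D3(BJ)/ma-def2-SVP (with p functions on hydrogen) in a conductor-like polarizable continuum model of water. Across the whole step, it arrives at a -37.2 kcal/mol reaction energy between the separate, relaxed molecules of the two sides, in electronic energy at PBE0-D3(BJ)/def2-TZVP//B3LYP-D3(BJ)/ma-def2-SVP (with p functions on hydrogen) in a conductor-like polarizable continuum model of water.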